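`[H]/[N:2]=[C:5](\C)[N:8](N)[C:4](=C)C`

You have a methyl group on C5, an amino group on N8, and a methyl group and a methylene end on C4 in this reaction: `[H]/[N:2]=[C:5](\C)[N:8](N)[C:4](=C)C>>C=[C:4](C)[NH:2]/[C:5](C)=[N:8]/N`. In this step, as in every member of its class, a carbon-nitrogen bond forms, a carbon-nitrogen bond breaks, a carbon-nitrogen single bond becomes a double bond and a carbon-nitrogen double bond becomes a single bond; the members are steps that start from one molecule, all from two public data sets and recomputed here. Membership goes by the changing bonds and by which of them share an atom, not by what else the molecule bears; the largest member has 9 non-hydrogen atoms.

What is the starting molecule? Read it from C5: a double bond runs to N2, which carries one hydrogen, and a single bond runs to N8, which carries C4 as its third substituent. Which atom changes partners? It is C4, and it takes its two groups with it from one nitrogen to the other: N8-C4 breaks and C4-N2 forms in the same step. And what happens between the two nitrogens? You can see it on C5: N8-C5 rises to a double bond, and C5-N2 drops to a single bond. Where do these atoms meet? At the saddle point the reacting atoms C4, N2, C5 and N8 form a ring of four atoms. What do you hold at the end? An open-chain molecule in which N2 now bears C4 as well as its hydrogen, while N8 is left with C5 and its amino group.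

The geometries come from B3LYP-D3(BJ)/def2-SVP; the barriers, electronic energies in the gas phase, count from the minimum at the reactant end of the path. 56.4 kcal/mol at M06-2X/def2-TZVP, 55.1 kcal/mol at ωB97M-V/def2-TZVP: this step's barrier moves by -1.3 kcal/mol between the two. The 83 steps of its class computed alike show -1.7 kcal/mol in the median for that change, eight of ten between -2.7 kcal/mol and -1.2 kcal/mol: this step lies inside that span. The barrier at ωB97M-V/def2-TZVP of a next step computed alike is estimated by its barrier at M06-2X/def2-TZVP with the class's median added, give or take 1.0 kcal/mol: the sum lay that near in eight of ten or more of the steps counted. Left as it stands, this step's 56.4 kcal/mol at M06-2X/def2-TZVP lies 1.3 kcal/mol from its barrier at ωB97M-V/def2-TZVP; once the median is added the distance is 0.4 kcal/mol (the sum: 54.7 kcal/mol): within the allowance. This step belongs to the 83 steps counted.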